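Let us put the step on the board: `C[C:4](/[CH:10]=[CH:6]\[CH:2]=[C:3](\C(F)F)[CH:8]=[CH2:7])=[CH2:1]>>C/[C:4]1=[CH:10]/[CH:6]=[CH:2]\[C:3](C(F)F)=[CH:8]/[CH2:7][CH2:1]1`. One bond has to be made: C7-C1 forms, and a ring of eight carbon atoms closes. As drawn, no bond has to be broken outright. Along the chain, the drawn structures show C7-C8, C3-C2, C6-C10 and C4-C1 each dropping to a single bond, while C8-C3, C2-C6 and C10-C4 each rises to a double bond. The methyl group stands on C4 and the difluoromethyl group on C3, and both atoms end up in the ring.

The step drawn here, read from left to right, is an 8 pi electrocyclic ring closure of an octatetraene. The barrier is counted from the lowest conformer of the tetraene; the reactant end of the computed path is a coiled form of the chain that lies above that conformer, so a height counted from that end is smaller and is not the barrier of the reaction.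

We have three questions for this step. How high is the barrier? What is the energy of the reaction from chain to ring? And how far do those two numbers differ from one level of theory to the next?

We begin by fixing the ground under our numbers. The level is B3LYP-D3(BJ)/def2-SVP in the gas phase, the energies are given in electronic energy and a barrier is counted from the reactant at its lowest located minimum, unless something else is named. That level is also where the structures come from: the saddle point and the minima on both sides are optimised at B3LYP-D3(BJ)/def2-SVP, and each other level we write up is a single point on those structures.

So, what does the saddle point cost at the geometry's own level? The calculation has a barrier of 11.4 kcal/mol at B3LYP-D3(BJ)/def2-SVP in the gas phase, in electronic energy, above the reactant at its lowest located minimum. For the step from end to end, we write down a reaction energy of -15.9 kcal/mol at B3LYP-D3(BJ)/def2-SVP in the gas phase, in electronic energy, between the reactant and the product, each at its lowest located minimum.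

Now we walk through the other levels, one after another. What stands on the board for the saddle point at the first of them? Single points give a barrier of 12.7 kcal/mol at ωB97X-D/6-311+G(d,p)//B3LYP-D3(BJ)/def2-SVP in the gas phase, in electronic energy, above the reactant at its lowest located minimum. The step from end to end comes out with a reaction energy of -20.7 kcal/mol at ωB97X-D/6-311+G(d,p)//B3LYP-D3(BJ)/def2-SVP in the gas phase, in electronic energy, between the reactant and the product, each at its lowest located minimum. Going from B3LYP-D3(BJ)/def2-SVP to ωB97X-D/6-311+G(d,p)//B3LYP-D3(BJ)/def2-SVP, in electronic energy in the gas phase, raises the barrier, counted from the reactant at its lowest located minimum, by 1.3 kcal/mol.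

Then we change the basis set. Here we write a barrier of 13.4 kcal/mol at ωB97X-D/def2-TZVP//B3LYP-D3(BJ)/def2-SVP in the gas phase, in electronic energy, above the reactant at its lowest located minimum. Beside it goes a reaction energy of -19.8 kcal/mol at ωB97X-D/def2-TZVP//B3LYP-D3(BJ)/def2-SVP in the gas phase, in electronic energy, between the reactant and the product, each at its lowest located minimum. Going from B3LYP-D3(BJ)/def2-SVP to ωB97X-D/def2-TZVP//B3LYP-D3(BJ)/def2-SVP, in electronic energy in the gas phase, raises the barrier, counted from the reactant at its lowest located minimum, by 2.0 kcal/mol.

Our last entry on the board keeps the basis set as it was and changes the rest of the name. For the saddle point we now have a barrier of 14.1 kcal/mol at ωB97M-V/def2-TZVP//B3LYP-D3(BJ)/def2-SVP in the gas phase, in electronic energy, above the reactant at its lowest located minimum. The step from end to end carries a reaction energy of -20.0 kcal/mol at ωB97M-V/def2-TZVP//B3LYP-D3(BJ)/def2-SVP in the gas phase, in electronic energy, between the reactant and the product, each at its lowest located minimum. Going from B3LYP-D3(BJ)/def2-SVP to ωB97M-V/def2-TZVP//B3LYP-D3(BJ)/def2-SVP, in electronic energy in the gas phase, raises the barrier, counted from the reactant at its lowest located minimum, by 2.7 kcal/mol.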